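In `COC(=O)[C:3](C#N)=[N+:1]=[N-:6].N#C[C:4]#[CH:9]>>COC(=O)[C@@:3]1(C#N)[N:1]=[N:6][CH:9]=[C:4]1C#N`, C3 carries a methyl ester group and a cyano group, C4 carries a cyano group, and C9 carries a hydrogen atom. The step drawn here, read from left to right, is a 1,3-dipolar cycloaddition of a diazo compound to an alkyne. The diazo compound is `COC(=O)[C:3](C#N)=[N+:1]=[N-:6]`. Its carbon C3 has no hydrogen: its three neighbours are the ester carbonyl carbon, the cyano carbon and N1. As drawn, C3 is doubly bonded to N1, N1 is doubly bonded to the terminal N6, and the formal charges are plus on N1 and minus on N6. The alkyne is `[CH:9]#[C:4]C#N`, a chain of three carbons capped by a nitrogen: C9 is the terminal carbon, C4 is joined to it by a triple bond, and the cyano group on C4 extends the chain. Two bonds form in this step, and each joins an end of the diazo unit to an end of the alkyne. The new bond C3-C4 links the carbon that bears the ester and cyano groups to the alkyne carbon that bears the cyano group. The new bond N6-C9 links the terminal nitrogen to the alkyne carbon that bears the hydrogen. C3-N1 drops to a single bond, and C4-C9 drops to a double bond. The product, `COC(=O)[C@@:3]1(C#N)[N:1]=[N:6][CH:9]=[C:4]1C#N`, holds a new ring of five atoms, in the sequence C3, N1, N6, C9, C4. In it C3 is a stereocentre bearing the ester and cyano groups, N1 and N6 carry no formal charge, and C9 and C4 keep their hydrogen and cyano group. Counted from the separated molecules: electronic energies, gas phase, geometries from B3LYP-D3(BJ)/def2-SVP throughout. 23.9 kcal/mol at M06-2X/def2-TZVP, 21.9 kcal/mol at ωB97M-V/def2-TZVP: this step's barrier moves by -2.0 kcal/mol between the two. Of its class 226 steps are computed alike: for them that move has a median of -1.9 kcal/mol, and eight of ten lie between -2.4 kcal/mol and -1.4 kcal/mol: this step lies inside that span. Add the class's median to a barrier at M06-2X/def2-TZVP: in eight of ten or more of these steps the sum lay within 0.5 kcal/mol of the barrier at ωB97M-V/def2-TZVP; on a next step of the class allow for as much. Held against this step: the sum, 22.0 kcal/mol, lies 0.1 kcal/mol from the barrier at ωB97M-V/def2-TZVP, 21.9 kcal/mol: inside the allowance.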